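`CCC(=O)[C@H:7]1[CH2:8][C:1](=O)[O:2]1`

I start with the bonds. C8-C7 breaks and O2-C1 breaks. C8-C1 rises to a double bond, and C7-O2 rises to a double bond. The whole change, for the first of my two reactants, is `CCC(=O)[C@H:7]1[CH2:8][C:1](=O)[O:2]1>>CCC(=O)[CH:7]=[O:2].O=[C:1]=[CH2:8]`. The four-membered ring comes apart into two molecules.

Now the two reactants, `CCC(=O)[C@H:7]1[CH2:8][C:1](=O)[O:2]1` and `CCC[C@H:7]1[CH2:8][C:1](=O)[O:2]1`. One carries a propanoyl group and the other a propyl group. Both groups have three carbons. In the propanoyl group the carbon bonded to the ring is a carbonyl carbon. In the propyl group it is a methylene carbon. The varied group stands directly on C7, one end of the bond C8-C7 that breaks.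

I have four questions. What does the swap do to the barrier? How far have the breaking bonds come in each member? What charge sits on the reacting carbons? Where does each reaction end?

The barrier comes first, and I need a convention for it: energies are given in electronic energy at ωB97M-V/def2-TZVP//B3LYP-D3(BJ)/def2-SVP in the gas phase, unless something else is named, and a barrier is counted from the reactant at its lowest located minimum. In the calculation, going from the propyl member to the propanoyl member raises the barrier in electronic energy above the reactant at its lowest located minimum at ωB97M-V/def2-TZVP//B3LYP-D3(BJ)/def2-SVP in the gas phase by 1.3 kcal/mol, from 57.8 kcal/mol to 59.1 kcal/mol.

I turn to the transition states, and I fix my terms for them: by bond order is meant the Wiberg bond order in the IAO basis, by charge the IAO charge, at B3LYP-D3(BJ)/def2-SVP. Where on the path does each one stand? The transition state is late in both members.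

The group stands on C7. The bond to ask about next is C8-C7, and then O2-C1. How far has each come in the two members? The two members are about the same in the share of its change in bond order that C8-C7 has made, the share of its change in bond order that O2-C1 has made, the charge on O2 and the charge on C1, all at the transition state.

I go back to C7, the atom that carries the group. For this atom the calculation finds that the charge on C7 at the transition state of the propyl member, 0.25 e, is more positive than that at the transition state of the propanoyl member, 0.20 e. Now C8, at the other end of the breaking bond. The charge on C8 at the transition state of the propanoyl member, -0.44 e, is more positive than that at the transition state of the propyl member, -0.47 e.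

Where does each reaction end? The second product is the same in both, `C=C=O`. The first is `CCC(=O)C=O` in one member and `CCCC=O` in the other. The reaction energy in electronic energy between the separate, relaxed molecules of the two sides at ωB97M-V/def2-TZVP//B3LYP-D3(BJ)/def2-SVP in the gas phase for the propyl member, 31.5 kcal/mol, is lower than that for the propanoyl member, 33.4 kcal/mol.

One last question: how do the two barriers compare with the method that gave the geometries? The barrier in electronic energy above the reactant at its lowest located minimum at B3LYP-D3(BJ)/def2-SVP in the gas phase for the propyl member, 54.1 kcal/mol, and that for the propanoyl member, 53.8 kcal/mol, are about the same.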